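`C[c:4]1[cH:5][c:6](C)[nH][c:9]1O`

Methyl groups sit on C4 and on C6, a hydroxyl group sits on C9, and C5 carries a hydrogen. The ring nitrogen, bonded to both C6 and C9, carries a hydrogen as well. The step as drawn is `C[c:4]1[cH:5][c:6](C)[nH][c:9]1O>>C[C:4]1=[CH:5][C:6]2(C)N[C:9]12O`.

The class of this step gathers steps that start from one molecule, drawn from two public data sets and recomputed alike, in each of which, as here, a carbon-carbon bond forms, an aromatic carbon-carbon bond becomes a double bond, two aromatic carbon-carbon bonds become single bonds and two aromatic carbon-nitrogen bonds become single bonds. The sorting looks at the changing bonds and at which of them share an atom, at nothing beyond in the molecule; the members hold up to 9 non-hydrogen atoms.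

What is the starting molecule? It is a pyrrole: a five-membered aromatic ring of four carbons and one nitrogen. One molecule enters the step and one leaves it, an isomer of the first.

Which bonds change? C6 and C9 have no bond between them in the pyrrole, and C9-C6 forms. C9-C4 drops to a single bond, C4-C5 rises to a double bond, and C6-C5 drops to a single bond.

What is new in the product? The new bond closes a three-membered ring of C6, the nitrogen and C9, and a four-membered ring of C4, C5, C6 and C9. These two rings share C9-C6. C6 now bears a methyl group, the nitrogen, C5 and C9, each by a single bond. C9 bears the hydroxyl group, the nitrogen, C4 and C6, again each by a single bond.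

Barriers from the minimum at the reactant end of the path, in electronic energy, in the gas phase, on geometries optimised at B3LYP-D3(BJ)/def2-SVP. From B3LYP-D3(BJ)/def2-SVP to ωB97M-V/def2-TZVP this step's barrier goes from 98.5 kcal/mol to 96.3 kcal/mol: by -2.2 kcal/mol. Eight of ten of the 60 steps of its class computed alike show a move between -3.5 kcal/mol and -1.8 kcal/mol, with a median of -2.7 kcal/mol: this step lies inside that span. For a next step of this class computed alike, add the class's median to its barrier at B3LYP-D3(BJ)/def2-SVP and allow 0.9 kcal/mol either way for the barrier at ωB97M-V/def2-TZVP: it held in eight of ten or more of these steps. Taken as it is, this step's barrier at B3LYP-D3(BJ)/def2-SVP misses the one at ωB97M-V/def2-TZVP by 2.2 kcal/mol; the sum with the median, 95.8 kcal/mol, is 0.5 kcal/mol off, within the allowance. This step is itself among the 60 steps counted.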